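`FC(F)[C:3]#[N+:8][S-:5].C[C:1](c1cccnc1)=[CH2:9]>>C[C@@:1]1(c2cccnc2)[C:3](C(F)F)=[N:8][S:5][CH2:9]1`

`C[C:3]#[N+:8][S-:5].C[C:1](c1cccnc1)=[CH2:9]>>C[C:3]1=[N:8][S:5][CH2:9][C@@:1]1(C)c1cccnc1`

The two reactions shown share their class: either one, taken from left to right as drawn, is a 1,3-dipolar cycloaddition of a nitrile sulfide to an alkene.

Both the difluoromethyl member and the methyl member have the same alkene on the left-hand side: C1 carries a methyl group and a pyridine ring, and C9 is a terminal methylene carbon, joined to C1 by a double bond. Beside the alkene stands, in each member, a nitrile sulfide, an open chain in which C3 is triple-bonded to N8 and N8 is bonded to S5, with a formal positive charge on N8 and a formal negative charge on S5. The right-hand side of each member is one molecule without formal charges, built around a five-membered ring of C1, C3, N8, S5 and C9. Two bonds form: C3-C1 and S5-C9. C3-N8 drops to a double bond and C1-C9 drops to a single bond; no bond breaks as drawn. The one group that is changed is the substituent on C3: a difluoromethyl group in the difluoromethyl member, a methyl group in the methyl member. Two hydrogen atoms of the methyl group are replaced by fluorine atoms in the difluoromethyl group. On the left-hand side this group is bonded directly to C3, the carbon end of the nitrile sulfide, which is an atom whose bonds change. On the right-hand side it stands on the same atom, now a ring carbon, next to N8 and C1. The atoms S5 and C9 lie further off, bonded to N8 and C1 respectively.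

The structures of reactants and products were optimised once, in the gas phase, and both media use them; for both members the reaction energy is taken between the separate, relaxed molecules of the two sides, right-hand side less left-hand side; lower means more negative or less positive, and a lower member is named only where the two differ by more than 1.0 kcal/mol; what is compared throughout is the electronic reaction energy at B3LYP-D3(BJ)/def2-SVP. The reaction energies in the gas phase are -49.1 kcal/mol (the difluoromethyl member) and -39.6 kcal/mol (the methyl member): a difference of 9.5 kcal/mol, and the difluoromethyl member lies lower. The difluoromethyl member's reaction energy in a conductor-like polarizable continuum model of acetonitrile amounts to -47.9 kcal/mol, the methyl member's to -35.8 kcal/mol, so that the difluoromethyl member lies 12.1 kcal/mol lower. The methyl member's reaction energy less the difluoromethyl member's equals the energy of an exchange on paper, in which the methyl member's reaction runs forwards and the difluoromethyl member's backwards. As the medium changes, the difluoromethyl member's reaction energy shifts by +1.2 kcal/mol, the methyl member's by +3.8 kcal/mol; the difference was +9.5 kcal/mol and becomes +12.1 kcal/mol: a change of 2.6 kcal/mol. The count for this class covers 1,131 pairs built from 621 reactions: a pair's difference changes by a median of 0.8 kcal/mol, against 2.7 kcal/mol for a reaction energy alone, both as sizes; in eight pairs out of ten the change is 1.6 kcal/mol or less; of 879 pairs with a lower member in the gas phase, that member is still the lower in the conductor-like model of acetonitrile in 811, the other one in 2, and the call is too close in 66; this pair is part of that count. Given a further pair from this class, the difference in the gas phase is kept as the estimate in the conductor-like model of acetonitrile, with 1.6 kcal/mol either way covering eight cases out of ten; the lower member stays the lower in 811 of 879 pairs that can be ranked; for a single reaction energy the median shift is 2.7 kcal/mol, two times the difference's 0.8 kcal/mol or more; the accuracy of the continuum model is not what these counts test. For this pair the rule is off by 2.6 kcal/mol, a miss outside the 1.6 kcal/mol that covers eight pairs in ten; the ranking is the same both times: the difluoromethyl member lies lower in the gas phase and in the conductor-like model of acetonitrile.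

How often such an estimate holds was counted on some computed cases of the class; for further cases it may hold less often.

The gas-phase reaction energies are better taken from ωB97M-V/def2-TZVP, which on the same geometries gives -57.5 kcal/mol for the difluoromethyl member and -47.7 kcal/mol for the methyl member.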